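I start with what is drawn. The reactant is `OC[C@@H:9]1[O:2]CC[CH2:5]1`, a saturated ring of five atoms, four carbons and one oxygen. C9 is a ring carbon. It carries H9, it carries a hydroxymethyl group, and it is bonded to the ring oxygen O2 on one side and to the ring methylene carbon C5 on the other. The product is `OC[C-:9]=[O+:2]CC[CH3:5]`, an open chain. I go through the changes one by one. C9-C5 breaks, and that opens the ring. C9-H9 breaks. C5-H9 forms, so the old ring methylene becomes the methyl end of a propyl chain on O2. C9 is left with two neighbours only, the hydroxymethyl carbon and O2. It is drawn with a negative formal charge, O2 with a positive one, and C9-O2 rises to a double bond. The three reacting atoms C9, C5 and H9 make a ring of three atoms at the saddle point. That is the whole step.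

Now the forecast, made from the structures alone. The forecaster read the step backwards. Seen from the product side, a divalent carbon would be inserting into the link between a carbon and its hydrogen, and the forecaster expected such an insertion to cost next to nothing. From that it reasoned that the transition state should lie close to the open-chain side, so it committed to a late one. It expected the hydroxymethyl group to give the divalent carbon no real help, and the ring oxygen to be the only stabiliser. It counted the bonds given up against the bonds won and expected a deficit. The barrier should then be the energy of the step plus a small extra for the insertion, so a high barrier was expected. For the geometry it expected the hydrogen to sit mostly on its new carbon, with the new bond between the two only slightly stretched. The ring carbon-carbon bond should be essentially gone, with C9 still in touch with the moving hydrogen.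

Next, what the calculation gives. Everything is at B3LYP-D3(BJ)/def2-SVP, gas phase. I look at the shape of the path: the path runs in one stage. The saddle point has a single imaginary frequency of 989i cm-1. What moves in that mode? C5-H9 makes up 66% of the motion in the imaginary mode, and C9-H9 makes up 31% of the motion in the imaginary mode. I take the distances next. The saddle point shows C5-H9 at 1.33 Å and C9-H9 at 1.29 Å and C9-C5 at 2.24 Å at the transition state. For reference, the ring starts with a C9-C5 distance of 1.54 Å at the reactant end of the path and a C9-H9 distance of 1.11 Å. Then the bond orders. This level finds a Wiberg bond order (IAO basis) of 0.43 for C5-H9 at the transition state and a Wiberg bond order (IAO basis) of 0.51 for C9-H9. For the ring bond it finds a Wiberg bond order (IAO basis) of 0.43 for C9-C5, and for the bond to oxygen a Wiberg bond order (IAO basis) of 1.18 for C9-O2. H9 is still held slightly more by C9 than by C5, so the guess that it would sit mostly on its new carbon does not hold. How much of the change is done at this point? The calculation gives a mean progress of 49% over the three forming and breaking bonds (by Wiberg bond order). I check the charge on the carbon that ends up divalent. It goes from an IAO charge of 0.09 e on C9 at the reactant end of the path to an IAO charge of -0.07 e on C9 at the transition state.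

Now the energies. This level gives a barrier of 82.8 kcal/mol in electronic energy above the minimum at the reactant end of the path. The step itself comes with a reaction energy of 60.1 kcal/mol in electronic energy. At this level the gap between these energies, the cost of the reverse insertion, is larger than the forecaster expected.

I go through the guesses one at a time. On the new bond to H9: the blind forecast of 1.35 Å for C5-H9 at the transition state came out 0.02 Å too long, which counts as a hit. On the ring bond: the forecast of 2.25 Å for C9-C5 came out 0.01 Å too long, which counts as a hit. On the place of the saddle point: the blind forecast that the transition state would be late does not hold: the transition state is central. On the energy: the blind forecast of 78.0 kcal/mol for the barrier in electronic energy above the minimum at the reactant end of the path came out 4.8 kcal/mol too low.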